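Student: In `CC/[C:1](=[CH:9]/[CH-:6][N+:8]#[C:3]C)[CH3:4]>>CC[C:1](/[CH:9]=[CH:6]\[N:8]=[CH:3]\C)=[CH2:4]`, what actually moves, and what does it cost?

Tutor: Here is the pointed question to hold on to: when the hydrogen H4 stands between C4 and C3, how far has each of its two bonds come?

The step drawn here, read from left to right, is a [1,6] shift of hydrogen from a methyl group, cis to the dipole on the far carbon of the vinyl group, to the nitrile carbon of a C-vinyl nitrile ylide, giving a 2-azatriene.

Start by reading the left side atom by atom. C1 carries an ethyl group, the methyl carbon C4 and a double bond to C9. C9 is joined to C6, which is drawn with a negative charge. C6 is joined to N8, which is drawn with a positive charge, and N8 is triple-bonded to C3, which carries a methyl group of its own. On the right side, the formal charges are gone.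

One bond forms, H4-C3, and one breaks, H4-C4. Along the chain, C4-C1 rises to a double bond, C1-C9 drops to a single bond, C9-C6 rises to a double bond and N8-C3 drops from a triple to a double bond.

That leaves several things open. Does all of this happen in one stage or in two? Where between the two ends does the saddle point lie? Does the hydrogen carry a charge of its own as it crosses? And how high is the climb?

Take the shape of the path now: along the path the bonds change in one stage. The optimised structure at the top has a single imaginary frequency of 1076i cm-1, and it shows lengths of 1.43 Å for H4-C3 and 1.30 Å for H4-C4 at the transition state. For scale, the ends of the path have an H4-C4 distance of 1.11 Å at the reactant end of the path and an H4-C3 distance of 1.11 Å at the product end of the path.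

Do two different lengths mean that one bond has travelled further? Bond order is the measure to ask. Bond orders are Wiberg bond orders in the IAO basis and charges are IAO charges, at B3LYP-D3(BJ)/def2-SVP. On that measure, H4-C3 has covered 42% of the way to its product bond order at the transition state, and H4-C4 has covered 43% of the way to its product bond order. At the transition state, H4-C4 and H4-C3 are about equally far along. In the carbon chain, the same structure has a C4-C1 bond order of 1.25 at the transition state, a C9-C6 bond order of 1.32 and a C1-C9 bond order of 1.51. As for its place between the two ends, the saddle point is central.

What about the travelling hydrogen? The calculation has H4 with a charge of 0.13 e at the reactant end of the path and H4 with a charge of 0.12 e at the transition state.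

Now the height of the climb. Unless the sentence names something else, read every energy as enthalpy at PBE0-D3(BJ)/def2-TZVP on geometries from B3LYP-D3(BJ)/def2-SVP in the gas phase and every barrier as measured from the minimum at the reactant end of the path. The climb comes out as a barrier of 7.2 kcal/mol at PBE0-D3(BJ)/def2-TZVP//B3LYP-D3(BJ)/def2-SVP in the gas phase, in enthalpy, above the minimum at the reactant end of the path.

Where does the step end? The path closes with a -19.5 kcal/mol reaction energy at PBE0-D3(BJ)/def2-TZVP//B3LYP-D3(BJ)/def2-SVP in the gas phase, in enthalpy, between the minima at the two ends of the path.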